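What the forecaster could see was the pair of drawn reactants, the pair of drawn products and the list of bonds that change; what it could not see was any length, bond order or energy from the calculation. The reactants are acetylene, `[CH:9]#[CH:1]`, and an enol ether, `CC(C)(C)[C:5]([O:7]C)=[CH2:8]`, in which C5 bears a tert-butyl group and the methoxy oxygen O7, while C8 bears H8. The products are `C[O:7][CH:1]=[CH2:9]` and `CC(C)(C)[C:5]#[CH:8]`. Read off these drawings, C9-H8 forms and C1-O7 forms, whereas C8-H8 breaks and C5-O7 breaks. The reacting atoms O7, C1, C9, H8, C8 and C5 make up a ring of six atoms at the transition state.

The forecaster reasoned that the exchange should be close to neutral in energy, since one alkene and one alkyne are consumed and one of each is made. It reasoned that the oxygen would keep its place next to a carbon-carbon multiple bond on both sides. From this near balance the forecaster concluded that the transition state would be central. The forecaster thought that hydrogen should be the easier of the two groups to hand over, and it guessed a clear stretch for C8-H8. For C5-O7 it expected a marked elongation at the saddle point. The forecaster argued that passing on a group bound through oxygen should be costly, because the oxygen would have to bridge two carbons with poor overlap. It expected the acetylene to have to bend as well, and it thought that the tert-butyl group would hamper the approach. The forecaster judged that the barrier would be like those of other double transfers of this kind.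

The energies are electronic energies at B3LYP-D3/TZVP in the gas phase, each side as the set optimised it, each molecule on its own: the energies and the saddle point come from the RGD1 data set, which assigned the saddle point to this reaction with a trained classifier and reports no path followed from it at a DFT level. Ours are the bond orders (Wiberg, IAO basis) and the IAO charges, at B3LYP-D3(BJ)/def2-SVP on the set's geometries.

The geometry of the six-atom ring comes before the energies. For the hydrogen, the optimised saddle point has C8-H8 at 1.40 Å at the transition state and C9-H8 at 1.42 Å. On the breaking bond of this pair, the forecast of 1.40 Å for C8-H8 came out exactly right, which counts as a hit. The bond orders of the same pair are a bond order of 0.46 for C8-H8 and a bond order of 0.45 for C9-H8.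

The oxygen is the other atom held between two carbons. Here the structure shows C5-O7 at 1.60 Å and C1-O7 at 1.54 Å. For the bond to C5: the forecast of 1.95 Å for C5-O7 came out 0.35 Å too long. In bond orders, the calculation finds a bond order of 0.68 for C5-O7 and a bond order of 0.76 for C1-O7. The two carbon-carbon bonds of the ring stand beside these, with a bond order of 2.02 for C5-C8 and a bond order of 2.05 for C1-C9.

How far has each of the four bonds come at the saddle point? On the hydrogen side, C8-H8 has made 52% of its change in bond order, and C9-H8 has made 48% of its change in bond order. At the transition state, C8-H8 and C9-H8 are about equally far along. On the oxygen side, C1-O7 has made 70% of its change in bond order at the transition state, and C5-O7 has made 34% of its change in bond order. At the transition state, C1-O7 is further along than C5-O7. On average the four forming and breaking bonds stand at 51% of their change in bond order at the transition state. As to where the saddle point lies between the two sides, the blind forecast that the transition state would be central holds: this is a central transition state.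

The energies remain. Between the two sides the data set has a reaction energy that comes to -2.4 kcal/mol. For the back reaction there is a reverse barrier above the separate products that comes to 78.1 kcal/mol. In the forward direction the calculation gives a barrier above the separate reactants that comes to 75.7 kcal/mol. The blind forecast of 48.0 kcal/mol for the barrier came out 27.7 kcal/mol too low.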